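In `CC(C)=[C:3]1[O:1][C:7](=O)[C@H:4]1C(=O)C(F)(F)F>>CC(C)=[C:3]=[CH:4]C(=O)C(F)(F)F.O=[C:7]=[O:1]`, the bonds that have to break are C4-C7 and O1-C3. As drawn, from left to right, this step is a loss of carbon dioxide from a 4-alkylidene beta-lactone to an allene. The reactant `CC(C)=[C:3]1[O:1][C:7](=O)[C@H:4]1C(=O)C(F)(F)F` is built on a four-membered ring of C3, O1, C7 and C4. O1 is the ring oxygen, joined to C3 on one side and to C7 on the other. C7 is a carbonyl carbon, with a second oxygen double-bonded to it outside the ring. C3 carries an exocyclic double bond to a carbon with two methyl groups. C4 is the stereocentre of the molecule: it links C3 to C7 and bears a hydrogen and a carbonyl group that ends in a trifluoromethyl group. Two molecules come out of the ring. One is `O=[C:7]=[O:1]`, where C7 now bears two oxygens and nothing else. C7-O1 rises to a double bond. The other is the allene `CC(C)=[C:3]=[CH:4]C(=O)C(F)(F)F`. C4-C3 rises to a double bond, and C3 now stands between two double bonds, one to C4 and one to the carbon with the two methyl groups. In this class one molecule passes through the saddle point; level, geometries and harmonic frequencies: B3LYP-D3(BJ)/def2-SVP, gas phase; both barriers count from the reactant at its lowest located minimum. At absolute zero the vibrations still hold energy, the zero-point energy; its change up to the saddle point corrects the electronic barrier. With zero-point energy the barrier of this step reads 34.8 kcal/mol, in electronic energy 37.5 kcal/mol: they differ by the correction, -2.7 kcal/mol. Four in five of 60 counted steps of the class show a correction from -3.3 kcal/mol to -2.7 kcal/mol, median -3.0 kcal/mol; this step's correction lies at the upper end of that range. Taking 3.0 kcal/mol off the electronic barrier of each of these steps gave the one with zero-point energy to within 0.3 kcal/mol in at least four cases in five: the margin to keep. Here: 34.5 kcal/mol with the median correction, 34.8 kcal/mol by the calculation: 0.3 kcal/mol apart, inside the margin.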